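Exam question: in the step `C[C:7](=[S:9])[O:2][c:6]1ccc(-c2ccccc2F)cc1>>C[C:7]([S:9][c:6]1ccc(-c2ccccc2F)cc1)=[O:2]`, which bonds are made and broken, what sits at the reacting atoms, and where does this step stand in its class?

C6-S9 forms and C6-O2 breaks. As drawn, from left to right, this step is a 1,3 shift of an aryl group from oxygen to sulfur in O-aryl thiono compounds.

The reactant is a thiono ester. Its central carbon, C7, carries a methyl group, a double bond to the terminal sulfur S9 and a single bond to O2. O2 links C7 to C6, which is a carbon of a benzene ring and bears no hydrogen; its two ring neighbours are unsubstituted ring carbons. Opposite C6, in the para position, that ring is joined by a single bond to a further benzene ring, giving a biphenyl unit. This further ring carries one fluorine, on a carbon ortho to the junction between the rings. The product is a thioester, an isomer of the reactant with the same atoms linked differently, and neither molecule carries a formal charge. In the product S9 is a bridging sulfur, with single bonds to the ring carbon C6 and to the carbonyl carbon C7, and O2 is the terminal atom, bonded to C7 alone. O2-C7 rises to a double bond, and C7-S9 drops to a single bond.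

Both levels are run on one set of geometries, from B3LYP-D3(BJ)/def2-SVP; the comparison is of electronic energies in the gas phase; a reaction energy is the difference between the reactant and the product, each at its lowest located minimum. For this step the calculation gives a reaction energy of -11.1 kcal/mol at B3LYP-D3(BJ)/def2-SVP and of -12.0 kcal/mol at ωB97M-V/def2-TZVP: a shift of -0.9 kcal/mol. Among the 253 steps counted for this class, the median shift is -1.4 kcal/mol, with eight of ten between -1.9 kcal/mol and -1.0 kcal/mol; this step, one of those counted, lies over that span. For a further step of this class, its reaction energy at B3LYP-D3(BJ)/def2-SVP less 1.4 kcal/mol stands for the one at ωB97M-V/def2-TZVP, with a margin of 0.5 kcal/mol (how far that span reaches from its median); the margin tells how well the one level can stand in for the other in this class, not how accurate either is. Worked on this step, -11.1 kcal/mol less 1.4 kcal/mol makes -12.5 kcal/mol; the value computed at ωB97M-V/def2-TZVP is -12.0 kcal/mol, a gap of 0.5 kcal/mol, inside the margin; without the median shift the two values lie 0.9 kcal/mol apart; since the margin is the span's longer side, a step beyond the end nearer the median can still lie inside it.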